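As drawn in `Fc1ccc([N:2]=[N+:3]=[N-:1])cc1.C[C:9]([N+](=O)[O-])=[CH2:8]>>C[C@:9]1([N+](=O)[O-])[N:2](c2ccc(F)cc2)[N:3]=[N:1][CH2:8]1`, a phenyl ring with a fluorine atom para to the azide chain sits on N2, and a nitro group and a methyl group sit on C9. One molecule is an aryl azide, a chain of three nitrogens, N2, N3 and N1, with the formal positive charge on the central N3 and the formal negative charge on the terminal N1, which carries no substituent. The other molecule is an alkene, a propene substituted at its inner carbon: C9 holds the nitro group and the methyl group and is double-bonded to C8, a methylene end with two hydrogens. The two ends of the azide chain meet the two ends of the alkene. N2-C9 forms between the aryl-bearing nitrogen and the substituted carbon, and N1-C8 forms between the terminal nitrogen and the methylene carbon. In the same step, N2-N3 drops to a single bond and C9-C8 drops to a single bond. The product holds one new ring of five atoms, made up of N2, N3, N1, C8 and C9. C9 is now a quaternary stereocentre, drawn as a single enantiomer, N2 is a neutral nitrogen with three bonds, and the formal charges of the azide chain are gone.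

This reaction's class has a card (a summary in numbers, counted over reactions of one class), which rests on 31 reactions of our own computing; each is, as drawn, a 1,3-dipolar cycloaddition of an azide to an alkene; without exception they pair an azide with 1,1-dicyanoethene or a 1,1-disubstituted alkene; the card takes, of each reaction, the path that bonds the substituted carbon of the alkene to the substituted nitrogen of the azide. A barrier counts from the separated molecules; all energies are electronic, at ωB97M-V/def2-TZVP//B3LYP-D3(BJ)/def2-SVP in the gas phase. The barriers on the card centre on a median of 17.8 kcal/mol and, for eight of ten, stay between 16.0 kcal/mol and 20.4 kcal/mol. Estimating each member by the median of all the others gives a mean absolute error of 1.3 kcal/mol, and 77% of the members come out within two kcal/mol. For this reaction, left out of the count, the card says 17.8 kcal/mol. This reaction's calculated barrier is 17.3 kcal/mol. Against the card's middle eight tenths this barrier lies inside the span. Estimate and calculation lie 0.5 kcal/mol apart, the estimate too high; on the mean the card errs by 1.3 kcal/mol, so this miss is the smaller. At the saddle point, the card has N2-C9 between 2.17 Å and 2.32 Å in eight of ten reactions and estimates 2.21 Å; calculated: 2.20 Å; the card has N1-C8 between 1.88 Å and 2.10 Å in eight of ten reactions and estimates 2.02 Å; calculated: 2.00 Å. N2-C9 is the longer of the two forming bonds in the card's estimate and in the calculation alike.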